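Three bonds change in `COc1ccc([C:7]#[CH:3])cc1.C1CO[BH:6]O1>>COc1ccc([C:7](=[CH2:3])[B:6]2OCCO2)cc1`: C7-B6 and C3-H6 form, and B6-H6 breaks. As drawn, from left to right, this step is a hydroboration of an alkyne by a free monomeric borane, boron and hydrogen adding to one side over four centres. Partner A is `[CH:3]#[C:7]c1ccc(OC)cc1`, which bears C3 and C7, and partner B is `[BH:6]1OCCO1`, which bears H6 and B6. In partner A, C7 carries a benzene ring with a methoxy group para to the alkyne, and C3 is the terminal carbon with a hydrogen of its own. In partner B, B6 carries two ring oxygens and H6. The drawing moves H6 from B6 to C3 and joins B6 to C7, so C3 ends up as a methylene end, and C7 ends up bearing both the benzene ring and boron. The triple bond C7-C3 is drawn as a double bond in the product.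

Several things are open from the drawing alone. Does the path pass through an intermediate? How far has each of the three bonds come at the transition state, and does one new bond run ahead of the other? What does it cost to bend each partner into shape?

The path has a single stage. The optimised saddle point has 1.77 Å for C7-B6 and 1.67 Å for C3-H6 and 1.27 Å for B6-H6 at the transition state. The ends of the path supply the yardstick, with B6-H6 measuring 1.20 Å at the reactant end of the path, C7-B6 measuring 1.56 Å at the product end of the path and C3-H6 measuring 1.09 Å. For the progress of each bond, charges are IAO charges and bond orders are Wiberg bond orders in the IAO basis, at B3LYP-D3(BJ)/def2-SVP. C7-B6 is further along than C3-H6 at the transition state, because the bond order of C3-H6 at the transition state, 0.18, is smaller than that of C7-B6, 0.51. The two bonds already present in the reactants stand at a B6-H6 bond order of 0.64 at the transition state and a C7-C3 bond order of 2.13. Against the full change from end to end, C7-B6 has made 52% of its change in bond order, C3-H6 has made 19% of its change in bond order, and B6-H6 has made 33% of its change in bond order. Across the three, the three forming and breaking bonds have made 35% of their change in bond order on average, and the saddle point is early.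

What motion carries the structure over the saddle? The calculation finds a single imaginary frequency of 654i cm-1, and C3-H6 makes up 80% of the stretching of the three forming and breaking bonds in the imaginary mode.

Which pairing of frontier orbitals lies closer? The two pairings stand at a gap of 6.8 eV from the HOMO of partner A to the LUMO of partner B at B3LYP-D3(BJ)/def2-SVP and a gap of 7.0 eV from the HOMO of partner B to the LUMO of partner A at B3LYP-D3(BJ)/def2-SVP.

Energies come next: what follows is electronic energy at ωB97M-V/def2-TZVP on geometries from B3LYP-D3(BJ)/def2-SVP in the gas phase, with each barrier counted from the complex of the two partners, wherever nothing else is named. On the cost of bending the partners, the electronic distortion energy of partner B at B3LYP-D3(BJ)/def2-SVP in the gas phase, 30.3 kcal/mol, is larger than that of partner A, 7.8 kcal/mol. The two distorted partners then meet with an electronic interaction energy of -7.8 kcal/mol between the two distorted partners at the transition state at B3LYP-D3(BJ)/def2-SVP in the gas phase.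

How high is the step, and where does it end? The climb comes out as a barrier of 39.3 kcal/mol at ωB97M-V/def2-TZVP//B3LYP-D3(BJ)/def2-SVP in the gas phase, in electronic energy, above the complex of the two partners. The step ends with a -41.3 kcal/mol reaction energy at ωB97M-V/def2-TZVP//B3LYP-D3(BJ)/def2-SVP in the gas phase, in electronic energy, between the minima at the two ends of the path.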